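Bonds to make in `C=C[C:3]#[N+:4][O-:1].CC(C)(Br)[CH:7]=[O:6]>>C=C[C:3]1=[N:4][O:1][C@H:7](C(C)(C)Br)[O:6]1`: C3-O6 and O1-C7. The step drawn here, read from left to right, is a 1,3-dipolar cycloaddition of a nitrile oxide to a carbonyl group.

Take the left-hand molecule, `C=C[C:3]#[N+:4][O-:1]`, as drawn. A vinyl group sits on C3, C3 is triple-bonded to N4, and N4 carries O1. N4 has a formal plus charge and O1 a formal minus charge. The partner, `CC(C)(Br)[CH:7]=[O:6]`, is an aldehyde: C7 carries one hydrogen, a double bond to O6, and a carbon that bears bromine and two methyl groups.

Now the pairing of the ends. The carbon end of the nitrile oxide, C3, takes the carbonyl oxygen O6, and its oxygen end, O1, takes the carbonyl carbon C7. Two bonds form and none is drawn as breaking outright. Two multiple bonds give up order in the same step: C3-N4 drops from a triple to a double bond, and O6-C7 drops to a single bond. The double bond of the vinyl group and the carbon with the bromine are drawn the same on both sides. Every atom of both partners ends up in the one product molecule.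

New in `C=C[C:3]1=[N:4][O:1][C@H:7](C(C)(C)Br)[O:6]1` is a five-membered ring of C3, N4, O1, C7 and O6, and both formal charges are gone. C3 now bears the vinyl group, O6 and a double bond to N4. C7 now bears hydrogen, O1, O6 and the bromine-bearing carbon, and it is drawn as a stereocentre with one configuration.

On geometries from B3LYP-D3(BJ)/def2-SVP throughout: electronic energies in the gas phase, with barriers from the separated molecules. Between B3LYP/def2-SVP and B3LYP-D3(BJ)/def2-SVP this step's barrier moves by -6.6 kcal/mol: from 12.9 kcal/mol to 6.3 kcal/mol. In its class, 47 steps computed alike, the same change comes to -5.5 kcal/mol in the median and to between -6.6 kcal/mol and -4.8 kcal/mol in eight of ten: this step lies at the lower edge of that span. The barrier at B3LYP/def2-SVP with the class's median added came within 1.1 kcal/mol of the barrier at B3LYP-D3(BJ)/def2-SVP in eight of ten or more of these steps: allow for as much on a next step of the class. This step's own sum, 7.4 kcal/mol, misses its barrier at B3LYP-D3(BJ)/def2-SVP by 1.1 kcal/mol: within the allowance; with nothing added the two barriers lie 6.6 kcal/mol apart; this step is itself among the 47 steps counted.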